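One group separates the two alkynes `CC#CCO` and `CC#CC(F)(F)F`: a hydroxymethyl group in the former stands where the latter carries a trifluoromethyl group. Both meet the same diazo compound, `CC=[N+]=[N-]`. With labels, the two reactions are `C[CH:4]=[N+:3]=[N-:6].C[C:7]#[C:5]CO>>C[C@@H:4]1[N:3]=[N:6][C:5](CO)=[C:7]1C` and `C[CH:4]=[N+:3]=[N-:6].C[C:7]#[C:5]C(F)(F)F>>C[C@H:4]1[N:3]=[N:6][C:5](C(F)(F)F)=[C:7]1C`.

Where does the change sit relative to the reacting atoms? The group stands on C5, one of the two carbons of the triple bond, and C5 gains a bond in this step. N6-C5 forms at that carbon, and C4-C7 forms at its neighbour C7. The atoms C4, N3, N6, C5 and C7 end up in a ring of five atoms.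

How high is the barrier for each member? For this comparison, energies are given in electronic energy at ωB97M-V/def2-TZVP//B3LYP-D3(BJ)/def2-SVP in the gas phase and a barrier is counted from the separated molecules, unless something else is named. In the calculation, from the trifluoromethyl member to the hydroxymethyl member the barrier in electronic energy above the separated molecules at ωB97M-V/def2-TZVP//B3LYP-D3(BJ)/def2-SVP in the gas phase goes up by 2.8 kcal/mol, from 12.4 kcal/mol to 15.2 kcal/mol.

Take N6-C5, the new bond at the carbon that bears the changed group. How long is it at the saddle point of each member? N6-C5 at the transition state of the hydroxymethyl member, 2.38 Å, is longer than that bond at the transition state of the trifluoromethyl member, 2.33 Å.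

Then comes the other new bond, C4-C7, which joins the diazo carbon C4 to C7. How long is that one? C4-C7 at the transition state of the trifluoromethyl member, 2.29 Å, is longer than that bond at the transition state of the hydroxymethyl member, 2.25 Å.

Length is one measure. How far have the two bonds come in bond order, and how evenly? Here, bond orders are Wiberg bond orders in the IAO basis, at B3LYP-D3(BJ)/def2-SVP. Side by side, the two members are about the same in the mean share of their change in bond order that the two forming bonds have made and the synchronicity, all at the transition state. Where on the path does each saddle point stand? The transition state is early in both members.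

Where does the step end? The ring closes in `C[C:7]1=[C:5](CO)[N:6]=[N:3][C@H:4]1C` and in `C[C:7]1=[C:5](C(F)(F)F)[N:6]=[N:3][C@@H:4]1C`, each with a nitrogen-nitrogen double bond and a double bond between C5 and C7. What reaction energy does each member reach? The reaction energy in electronic energy between the separate, relaxed molecules of the two sides at ωB97M-V/def2-TZVP//B3LYP-D3(BJ)/def2-SVP in the gas phase for the trifluoromethyl member, -60.2 kcal/mol, and that for the hydroxymethyl member, -59.7 kcal/mol, are about the same.

And how do the two barriers stand at the level of the geometries themselves? The barrier in electronic energy above the separated molecules at B3LYP-D3(BJ)/def2-SVP in the gas phase for the hydroxymethyl member, 11.3 kcal/mol, is higher than that for the trifluoromethyl member, 9.8 kcal/mol.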